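`c1c[c:2]([I:1])ccc1-c1nn2cnnc2s1.[Cu:4]<-1(<-[n]2c(-c3[n]1ccc(c3)C(C)(C)C)cc(cc2)C(C)(C)C)[N:3]1C(CCC1)=O`

Start with what stays the same on both sides of the step. The benzene ring keeps its fused triazole and thiadiazole rings, attached para to C2, and every nitrogen held by Cu4 stays on Cu4. The carbonyl group next to N3 stays intact as well, and each pyridine ring keeps its tert-butyl group. Now look at the whole step, an aryl iodide meeting a copper complex: `c1c[c:2]([I:1])ccc1-c1nn2cnnc2s1.[Cu:4]<-1(<-[n]2c(-c3[n]1ccc(c3)C(C)(C)C)cc(cc2)C(C)(C)C)[N:3]1C(CCC1)=O>>[Cu:4]<-1([I:1])(<-[n]2c(-c3cc(cc[n]31)C(C)(C)C)cc(cc2)C(C)(C)C)([N:3]1CCCC1=O)[c:2]1ccc(cc1)-c1nn2cnnc2s1`. Energies and structures were computed with OrbMol v2, a neural network potential. What sits on the metal? The ligands on Cu4 at the start include di-tert-butylbipyridine and a deprotonated pyrrolidinone. You can read N3 as the ring nitrogen of the lactam, bonded to the carbonyl carbon and to Cu4, while the pyridine nitrogens complete the set. Which atoms move? By the drawing, Cu4-C2 and Cu4-I1 form, and C2-I1 breaks. C2 is the benzene carbon that carries the iodine I1 at the start. The step is an oxidative addition of an aryl halide to a neutral copper complex. The drawing leaves some questions for you. How do the two molecules start out? At the start the two drawn molecules make up a single complex. Where is the aryl iodide relative to the metal? The aryl halide is not yet bound to Cu4 at the start, and its approach is part of the climb. What spin state applies? The complex was taken as a singlet throughout. Now follow the shape through the three points. What happens to the bond that breaks? At the top of the barrier C2-I1 measures 2.42 Å; it is 2.09 Å in the starting form and 3.05 Å in the final form. And the new bonds to the metal? At the top of the barrier Cu4-C2 is 2.04 Å, in the final form 1.90 Å, and at the top of the barrier Cu4-I1 is 2.53 Å, in the final form 2.49 Å. What about the lactam nitrogen? Cu4-N3 passes from 1.97 Å at the top of the barrier to 1.89 Å in the final form. How do the angles at the metal go? The angle C2-Cu4-I1 is 63° at the top of the barrier and 87° in the final form. The angle N3-Cu4-C2 passes from 90° at the top of the barrier to 83° in the final form. Now turn to the energies. OrbMol v2 aims to copy ωB97M-V/def2-TZVPD, and a small network taught at this level on like steps corrected the electronic energies. Zero-point energy is left out of the electronic energies. Gas-phase electronic energy is meant, counted from the starting form. This step carries a barrier of 30.1 kcal/mol. The barrier starts from a single conformer and arrangement of the partners, and a lower one may exist. Counted from the start, the final form is 23.6 kcal/mol higher. The final form faces a return barrier of 6.5 kcal/mol. The other steps of the cycle were not computed. Copper holds one nitrogen of the chelating ligand only loosely at the end of this step.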